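I begin with the drawings. The 1-aminoethyl member is `CC(N)[NH:8][C:3](=O)[CH:9]=O`, the hydroxy member is `O=[CH:9][C:3](=O)[NH:8]O`. In both, N8 carries H8 and is bonded to the carbonyl carbon C3. C3 is bonded to the aldehyde carbon C9. The one thing that differs is the group on N8. That puts the change directly on a reacting atom.

Now the bonds. N8-H8 breaks. C3-C9 breaks. C9-H8 forms. The products are formaldehyde and a piece with a cumulated nitrogen-carbon-oxygen unit, `CC(N)[N:8]=[C:3]=O` in one case and `O=[C:3]=[N:8]O` in the other. The reacting atoms H8, N8, C3 and C9 form a ring of four atoms at the transition state.

What would one think from the drawings alone? The forecaster pictured H8 as moving much like a proton, with its electrons left on N8 to build the new double bond. It reasoned that an acidic nitrogen-hydrogen bond and a weakened amide conjugation should ease the step. The forecaster thought the hydroxy group would pull electrons from N8 and would loosen that conjugation in the reactant. The forecaster argued that the 1-aminoethyl group would donate and would keep the nitrogen-hydrogen bond less acidic. It thought the pendant amino group could also hold H8 in the reactant and could thereby add to the climb. The forecaster expected the hydroxy member to have the lower barrier, with a clear gap between the two.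

I need a convention before any energy: energies are given in electronic energy at B3LYP-D3/TZVP in the gas phase, unless something else is named, and a barrier is counted from the reactant as the data set optimised it on its own. The energies are the RGD1 data set's own, at B3LYP-D3/TZVP; the set assigned each saddle point to its reaction with a trained classifier and reports no path followed from any of them at a DFT level; bond orders and charges are ours, at B3LYP-D3(BJ)/def2-SVP on the data set's geometries.

On which member: the blind forecast that the hydroxy member would have the lower barrier holds: the barrier in electronic energy at B3LYP-D3/TZVP in the gas phase (above the reactant as the data set optimised it on its own) for the 1-aminoethyl member, 86.4 kcal/mol, is higher than that for the hydroxy member, 79.6 kcal/mol. The calculation states the difference directly: the barrier in electronic energy at B3LYP-D3/TZVP in the gas phase (above the reactant as the data set optimised it on its own) of the hydroxy member lies 6.8 kcal/mol below that of the 1-aminoethyl member. As for the size of that gap, the blind forecast of 3.0 kcal/mol for the gap by which the hydroxy member would lie below the other, both barriers taken in electronic energy at B3LYP-D3/TZVP in the gas phase (above the reactant as the data set optimised it on its own), came out 3.8 kcal/mol too small.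

Next I ask where each step comes out. Computed for the two product sides, the reaction energy in electronic energy at B3LYP-D3/TZVP in the gas phase (between the molecules of the two sides, each as the data set optimised it on its own) for the hydroxy member, 28.9 kcal/mol, is higher than that for the 1-aminoethyl member, 19.2 kcal/mol.

Now the two saddle points. I fix the terms: charges are IAO charges and bond orders are Wiberg bond orders in the IAO basis, at B3LYP-D3(BJ)/def2-SVP on the data set's geometries. On position, the transition state is central in both members. I take the carbon-carbon bond against the new bond to hydrogen, member by member. At the transition state of the 1-aminoethyl member, C3-C9 is further along than C9-H8. C3-C9 is further along than C9-H8 at the transition state of the hydroxy member. Several measures come next: the two members are about the same in the mean share of their change in bond order that the three forming and breaking bonds have made, the charge on C3 and the synchronicity, all at the transition state.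

That leaves the charges on the other ring atoms. The varied group sits on N8. I look there: the charge on N8 at the transition state of the hydroxy member, -0.22 e, is more positive than that at the transition state of the 1-aminoethyl member, -0.41 e. H8 is bonded to N8 in the reactant, and for it the charge on H8 at the transition state of the hydroxy member, 0.24 e, is more negative than that at the transition state of the 1-aminoethyl member, 0.28 e. C9 is the atom that receives H8, and the charge on C9 at the transition state of the hydroxy member, 0.07 e, is more positive than that at the transition state of the 1-aminoethyl member, 0.02 e.

Which charge goes with the barrier in this pair? In this pair the lower barrier in electronic energy at B3LYP-D3/TZVP in the gas phase goes with the more positive charge on C9 at the transition state.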